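Before any number, look at what is drawn: `CC(=O)N(C)C[C:4]#[CH:8].C[S:9][OH:1]>>CC(=O)N(C)C[C:4](=[CH2:8])[S@:9](C)=[O:1]`. C8 is the end carbon of the triple bond and carries a hydrogen of its own. C4 carries a methylene group, whose next neighbour is a nitrogen bearing a methyl group and an acetyl group. On the other molecule, S9 bears a methyl group and O1, and O1 bears H1. The drawing asks for these changes at the reacting atoms: C8-H1 forms, C4-S9 forms, O1-H1 breaks. C8-C4 is drawn triple on the left and double on the right, and S9 stays bonded to O1 on both sides, by a bond drawn single on the left and double on the right. As drawn, from left to right, this step is a syn addition of a sulfenic acid to an alkyne over five centres, giving the vinyl sulfoxide.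

A sceptic wants to know what is meant when somebody quotes the barrier of this step. Which kind of energy is it? Counted from where? Computed with which method, and does the method matter? How many numbers can one saddle point carry?

A convention has to stand before any comparison. From here on, unless the sentence names something else, read every energy as electronic energy at ωB97M-V/def2-TZVP on geometries from B3LYP-D3(BJ)/def2-SVP in the gas phase and every barrier as measured from the separated molecules. On that convention the calculation gives this saddle point a 10.8 kcal/mol barrier above the separated molecules, in electronic energy at ωB97M-V/def2-TZVP//B3LYP-D3(BJ)/def2-SVP in the gas phase.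

Bare electronic energy leaves vibration out. What happens once zero-point energy is counted? The saddle point then has a 9.7 kcal/mol barrier above the separated molecules, in electronic energy with zero-point energy at ωB97M-V/def2-TZVP//B3LYP-D3(BJ)/def2-SVP in the gas phase. And with enthalpy? The same saddle point has a 9.0 kcal/mol barrier above the separated molecules, in enthalpy at ωB97M-V/def2-TZVP//B3LYP-D3(BJ)/def2-SVP in the gas phase. The enthalpy of activation is the enthalpy of the saddle point minus that of the separated starting molecules, the heat that has to be supplied at constant pressure to reach the saddle point.

Free energy is the next kind to ask about. The climb comes out as a 22.3 kcal/mol barrier above the separated molecules, in free energy (harmonic, 1 atm) at ωB97M-V/def2-TZVP//B3LYP-D3(BJ)/def2-SVP in the gas phase. Does the handling of the low vibrational modes matter? Treating them differently brings a 22.9 kcal/mol barrier above the separated molecules, in free energy (low modes after Grimme, 1 atm) at ωB97M-V/def2-TZVP//B3LYP-D3(BJ)/def2-SVP in the gas phase. One choice is still open, the standard state. What does the move to the other standard state do? The harmonic treatment there brings a 20.5 kcal/mol barrier above the separated molecules, in free energy (harmonic, 1 M) at ωB97M-V/def2-TZVP//B3LYP-D3(BJ)/def2-SVP in the gas phase. With the low modes treated as in the previous case, the same state brings a 21.0 kcal/mol barrier above the separated molecules, in free energy (low modes after Grimme, 1 M) at ωB97M-V/def2-TZVP//B3LYP-D3(BJ)/def2-SVP in the gas phase.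

Every one of these numbers still leans on one method. What does a different method say for the very same structures? One set of structures, the saddle point and the minima on both sides as optimised at B3LYP-D3(BJ)/def2-SVP, gives a barrier in electronic energy above the separated molecules in the gas phase of 4.8 kcal/mol at B3LYP-D3(BJ)/def2-SVP, 13.1 kcal/mol at M06-2X/6-311+G(d,p), 10.4 kcal/mol at M06-2X/6-31G(d) and 10.8 kcal/mol at ωB97M-V/def2-TZVP. How far do two of these values stand from the value at the geometry's own level? From B3LYP-D3(BJ)/def2-SVP to M06-2X/6-31G(d)//B3LYP-D3(BJ)/def2-SVP the barrier, counted from the separated molecules, rises by 5.6 kcal/mol; both barriers are in electronic energy in the gas phase. In the same way, from B3LYP-D3(BJ)/def2-SVP to M06-2X/6-311+G(d,p)//B3LYP-D3(BJ)/def2-SVP the barrier, counted from the separated molecules, rises by 8.3 kcal/mol; both barriers are in electronic energy in the gas phase.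

Where does the step lead? The path ends with a -14.4 kcal/mol reaction energy between the minima at the two ends of the path, in electronic energy at B3LYP-D3(BJ)/def2-SVP in the gas phase. The step ends with a -21.9 kcal/mol reaction energy between the minima at the two ends of the path, in electronic energy at ωB97M-V/def2-TZVP//B3LYP-D3(BJ)/def2-SVP in the gas phase.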